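Bonds to break in `O=[C:6]1[CH2:7][C:5](Cl)=[CH:9][C@H:4](c2ccccc2)[O:3]1>>O=[C:6]=[O:3].Cl[C:5](=[CH2:7])/[CH:9]=[CH:4]\c1ccccc1`: C7-C6 and C4-O3. As drawn, from left to right, this step is a retro-hetero-Diels-Alder loss of carbon dioxide from a 3,6-dihydro-2-pyranone to a diene. The reactant is a six-membered ring made of O3, C6, C7, C5, C9 and C4. C6 is the carbonyl carbon, bonded to the ring oxygen O3 and to the methylene carbon C7. C5 carries the chlorine and is doubly bonded to C9, which has one hydrogen. C4 holds one hydrogen, the phenyl group and O3, and it is the one stereocentre in the drawing. Note for later: C6 leaves with O3 and the carbonyl oxygen as carbon dioxide, and O3-C6 rises to a double bond there. The four remaining ring carbons make up the open-chain diene. C7-C5 rises to a double bond, with C7 now a terminal methylene and the chlorine on C5. C5-C9 drops to a single bond. C9-C4 rises to a double bond, and across it C5 and the phenyl group stand cis as drawn. C4 is no longer a stereocentre. A barrier is counted from the reactant at its lowest located minimum; the barriers told here are electronic energies, all at B3LYP-D3(BJ)/def2-SVP; a solvent model enters by single points alone, on the geometries optimised in the gas phase. For this step a barrier of 36.1 kcal/mol in the gas phase stands beside one of 35.3 kcal/mol in a conductor-like polarizable continuum model of toluene: the change of medium shifts the barrier by -0.8 kcal/mol. In the class as counted, 493 steps, the same change of medium shifts the barrier by -1.2 kcal/mol in the median, and by -2.2 kcal/mol to -0.4 kcal/mol in eight of ten; this step is one of the counted; it lies within that span. Turning to a further step of this class, take 1.2 kcal/mol off its barrier in the gas phase to estimate the one in the conductor-like model of toluene, plus or minus 1.0 kcal/mol (so far does the span reach from its median); the margin speaks of the shift alone and leaves open whether the continuum model is right; the margin of this class is larger than half of its median shift (1.0 kcal/mol against 1.2 kcal/mol): in eight of ten counted steps the barrier shifts the same way, by -2.2 kcal/mol at one end and -0.4 kcal/mol at the other. This step's barrier by the rule is 36.1 kcal/mol less 1.2 kcal/mol, which is 34.9 kcal/mol; in the conductor-like model of toluene the calculation finds 35.3 kcal/mol, so that 0.4 kcal/mol lies between the two, inside the margin; the barrier in the gas phase, left as it is, lies 0.8 kcal/mol from the value computed in the conductor-like model of toluene. With the geometries unchanged, a better level, ωB97M-V/def2-TZVP, gives this step a gas-phase barrier of 44.0 kcal/mol.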